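What can be read off the drawing before any number is asked for? The reactant is `C[O:3][C:7](C)(C#N)[C-:2]=[NH2+:5]`. C7 carries four groups: a methyl group, a cyano group, the methoxy oxygen O3 and the carbon C2. C2 is drawn with a formal negative charge and a double bond to N5, which bears two hydrogens and a formal positive charge. The product is `C[O:3]/[C:2]([NH2:5])=[C:7](\C)C#N`. There O3 sits on C2, N5 is a plain amino group, and C7 keeps its methyl and cyano groups.

Which bonds have to change? C2-O3 forms and C7-O3 breaks. C2-N5 drops to a single bond, and C2-C7 rises to a double bond. C2, O3 and C7 make up a ring of three atoms at the saddle point.

What would one say without a calculation? The forecaster reasoned that negative charge should build on C7 where its bond to oxygen stretches, and that the cyano group should stabilise it. It reasoned that positive charge on C2 would be carried by the nitrogen. Because the carbon being left was thought to be so well stabilised, the forecaster expected the breaking bond to be further along than the forming one, and expected the forming bond to be the longer of the two. On the height, the forecaster argued that a strongly stabilised product should help, while the bridged arrangement and the nitrogen's donation into C2 should keep the barrier from vanishing.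

Whose numbers come next, and of what kind?

The RGD1 data set gives the saddle point and the energies: electronic energies at B3LYP-D3/TZVP in the gas phase, each side as the set optimised it. Ours, on the set's geometries, are the bond orders (Wiberg, IAO basis) and the IAO charges, at B3LYP-D3(BJ)/def2-SVP. The set assigned the saddle point to this reaction with a trained classifier, and it reports no path followed from it at a DFT level.

How long are the two bonds to oxygen at the saddle point? The calculation gives 1.81 Å for C2-O3 and 1.95 Å for C7-O3 at the transition state. The guess that the forming bond would be the longer of the two did not hold. On the forming bond: the forecast of 1.95 Å for C2-O3 is 0.14 Å longer than the calculated value and counts as a hit. On the breaking bond: the forecast of 1.85 Å for C7-O3 is 0.10 Å shorter than the calculated value and counts as a hit.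

How far has each come? On the shares of change: C2-O3 has made 44% of its change in bond order, and C7-O3 has made 59% of its change in bond order. On the two changing bonds: the blind forecast that C7-O3 would be further along than C2-O3 at the transition state has the numbers leaning in its favour: they put C7-O3 ahead, though not by enough on every measure for a firm call. On where the saddle point stands between the two sides: the transition state is central.

Where does the charge sit in the three-atom ring? The calculation puts 0.16 e on C7 at the transition state, beside -0.07 e on C2 and -0.39 e on O3. The guess of negative charge on C7 is not borne out by its net charge, which is positive.

How high is the climb? The calculation gives a 45.6 kcal/mol barrier above the reactant. On that height: the blind forecast of 17.0 kcal/mol for the barrier lies 28.6 kcal/mol under the calculated value. How do the two sides compare? The calculation gives a reaction energy that comes to -45.1 kcal/mol. For the way back it gives a reverse barrier above the product that comes to 90.7 kcal/mol.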